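The reactant `OC1=CCNO1` is a ring of five atoms, written with labels as `O[C:9]1=[CH:2][CH2:5][NH:1][O:8]1`. A hydroxyl group sits on C9, which is double-bonded to C2 and single-bonded to the ring oxygen O8. C2 carries one hydrogen and is joined to the methylene carbon C5. C5 is bonded to N1, which bears a hydrogen, and N1 is bonded to O8, which closes the ring back to C9. The products are two molecules, `[O-:8][NH+:1]=[CH2:5]` and `O[C:9]#[CH:2]`, so the ring has to be opened at two places. C5-C2 breaks, and C9-O8 breaks. These two cuts leave C5, N1 and O8 in one fragment, while C9 and C2 go into the other, with the hydroxyl group still on C9. In the drawn three-atom fragment C5-N1 rises to a double bond, nitrogen takes a formal positive charge and O8 a formal negative one. In the drawn two-carbon fragment the double bond between C9 and C2 has become a triple bond. At the saddle point the reacting atoms form a ring of five atoms.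

The saddle point and the minima on both sides of it were optimised at B3LYP-D3(BJ)/def2-SVP in the gas phase; each of the other levels is a single point on those geometries. Two questions are open. How high is the barrier for splitting this ring into its two fragments? And by how much does that number move when the level changes while the structures stay where they are?

An energy needs its convention beforehand: what follows is electronic energy at B3LYP-D3(BJ)/def2-SVP in the gas phase wherever nothing else is named, with each barrier counted from the minimum at the reactant end of the path. For the geometry's own level the calculation gives a 66.3 kcal/mol barrier in electronic energy above the minimum at the reactant end of the path at B3LYP-D3(BJ)/def2-SVP in the gas phase. The same functional with its dispersion term removed comes next, and there the calculation gives a 66.8 kcal/mol barrier in electronic energy above the minimum at the reactant end of the path at B3LYP/def2-SVP//B3LYP-D3(BJ)/def2-SVP in the gas phase. For the next functional, the calculation gives a 71.0 kcal/mol barrier in electronic energy above the minimum at the reactant end of the path at M06-2X/def2-TZVP//B3LYP-D3(BJ)/def2-SVP in the gas phase. For the remaining functional, the calculation gives a 72.6 kcal/mol barrier in electronic energy above the minimum at the reactant end of the path at ωB97M-V/def2-TZVP//B3LYP-D3(BJ)/def2-SVP in the gas phase.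

The reaction energies are taken in the same sequence of levels. The calculation gives a reaction energy of 44.4 kcal/mol in electronic energy between the minima at the two ends of the path at B3LYP-D3(BJ)/def2-SVP in the gas phase. With the dispersion term removed it gives a reaction energy of 43.3 kcal/mol in electronic energy between the minima at the two ends of the path at B3LYP/def2-SVP//B3LYP-D3(BJ)/def2-SVP in the gas phase. The next functional yields a reaction energy of 48.6 kcal/mol in electronic energy between the minima at the two ends of the path at M06-2X/def2-TZVP//B3LYP-D3(BJ)/def2-SVP in the gas phase. The remaining one yields a reaction energy of 50.9 kcal/mol in electronic energy between the minima at the two ends of the path at ωB97M-V/def2-TZVP//B3LYP-D3(BJ)/def2-SVP in the gas phase.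

What remains are the shifts of the barrier against the geometry's own level. As for the dispersion term, at B3LYP-D3(BJ)/def2-SVP, in electronic energy, the D3(BJ) dispersion term moves the barrier, counted from the minimum at the reactant end of the path, by 0.5 kcal/mol, which counts as about the same. According to the calculation, going from B3LYP-D3(BJ)/def2-SVP to M06-2X/def2-TZVP//B3LYP-D3(BJ)/def2-SVP, in electronic energy in the gas phase, raises the barrier, counted from the minimum at the reactant end of the path, by 4.7 kcal/mol. Likewise, going from B3LYP-D3(BJ)/def2-SVP to ωB97M-V/def2-TZVP//B3LYP-D3(BJ)/def2-SVP, in electronic energy in the gas phase, raises the barrier, counted from the minimum at the reactant end of the path, by 6.3 kcal/mol.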